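`C[C:4]([CH:3]=[CH2:6])=[CH2:9].CO/[CH:1]=[CH:7]/[N+](=O)[O-]`

What happens to the ring closure between a substituted diene and `CO/[CH:1]=[CH:7]/[N+](=O)[O-]` when the methyl group on C4 of the diene is exchanged for a bromine atom?

Both reactions share the same partner and the same bond changes. C6 of the diene bonds to C1, the carbon bearing the methoxy group, and C9 bonds to C7, the carbon bearing the nitro group. Two bonds form and a six-membered ring closes. C3-C4 rises to a double bond, while C6-C3, C4-C9 and C1-C7 each drop to a single bond.

The two dienes are `[CH2:6]=[CH:3][C:4](=[CH2:9])C` in the methyl member and `[CH2:6]=[CH:3][C:4](=[CH2:9])Br` in the bromo member. The exchanged group stands on C4, and C4 itself forms no new bond. C4 is bonded directly to C9, one of the two atoms that does, and lies two bonds from C6, the other. This leaves three questions. What happens to the barrier? What happens at each new bond? Where does the step end?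

The barrier comes first. The level is ωB97M-V/def2-TZVP//B3LYP-D3(BJ)/def2-SVP in the gas phase and the energies are given in electronic energy, unless something else is named; a barrier is counted from the separated molecules. From the methyl member to the bromo member the barrier in electronic energy above the separated molecules at ωB97M-V/def2-TZVP//B3LYP-D3(BJ)/def2-SVP in the gas phase goes up by 1.3 kcal/mol, from 22.9 kcal/mol to 24.2 kcal/mol.

Now the two transition states, each with the reacting atoms in an endo ring of six atoms. Charges are IAO charges and bond orders are Wiberg bond orders in the IAO basis, at B3LYP-D3(BJ)/def2-SVP. The transition state is early in both members.

The bond next to the exchanged group is C9-C7. How long is it in each member? C9-C7 at the transition state of the methyl member, 2.30 Å, is longer than that bond at the transition state of the bromo member, 2.24 Å.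

The other new bond, C6-C1, starts two bonds away from C4. What does the calculation find there? C6-C1 at the transition state of the methyl member, 2.11 Å, is shorter than that bond at the transition state of the bromo member, 2.16 Å.

Each structure can also be read on its own: C6-C1 at the transition state of the methyl member, 2.11 Å, is shorter than C9-C7, 2.30 Å, and C9-C7 at the transition state of the bromo member, 2.24 Å, is longer than C6-C1, 2.16 Å.

What of the charges on the four carbons that take up the new bonds? The two members are about the same in the charge on C6, the charge on C9, the charge on C1 and the charge on C7, all at the transition state.

And where does the step end? The reaction energy in electronic energy between the separate, relaxed molecules of the two sides at ωB97M-V/def2-TZVP//B3LYP-D3(BJ)/def2-SVP in the gas phase for the methyl member, -46.1 kcal/mol, and that for the bromo member, -45.7 kcal/mol, are about the same.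

How do the two barriers look with the method behind the geometries? The barrier in electronic energy above the separated molecules at B3LYP-D3(BJ)/def2-SVP in the gas phase for the methyl member, 15.4 kcal/mol, is lower than that for the bromo member, 17.2 kcal/mol.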